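Which bonds have to be made and broken to take this reaction from left to right, `CC(=O)c1cccc([C:2]#[N+:8][S-:7])c1.CO[CH:1]=[CH2:6]>>CO[C@H:1]1[C:2](c2cccc(C(C)=O)c2)=[N:8][S:7][CH2:6]1`, and how far does its barrier move between two kinds of calculation?

The bonds to make are C2-C1 and S7-C6. Nothing is broken outright: the two bonds that give way are C2-N8 and C1-C6, and the atoms of each stay joined in the product. As drawn, from left to right, this step is a 1,3-dipolar cycloaddition of a nitrile sulfide to an alkene.

Take the partners one at a time. One of them, `CC(=O)c1cccc([C:2]#[N+:8][S-:7])c1`, is a benzene ring with two groups meta to each other. The acetyl group stands away from the reacting atoms and appears unchanged in the product. The other group is the three-atom unit of C2, N8 and S7. C2 is attached to the benzene ring and triple-bonded to N8, N8 carries a formal positive charge, and S7, attached to N8, carries a formal negative charge. The ends of this unit are C2 and S7.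

The second partner, `CO[CH:1]=[CH2:6]`, is methyl vinyl ether. Its double bond joins C1 and C6. C1 carries the methoxy group and one hydrogen, and C6 is a methylene end with two hydrogens.

C1-C6 drops to a single bond, and C2-N8 is drawn triple on the left and double on the right. The product, `CO[C@H:1]1[C:2](c2cccc(C(C)=O)c2)=[N:8][S:7][CH2:6]1`, has a new five-membered ring of C1, C2, N8, S7 and C6, and the formal charges on N8 and S7 are gone. C1 is now a stereocentre bearing the methoxy group and one hydrogen, C2 keeps the aryl ring, and C6 is a ring methylene bonded to S7.

Both barriers are electronic energies in the gas phase, counted from the separated molecules, on geometries from B3LYP-D3(BJ)/def2-SVP. The barrier of this step: 7.1 kcal/mol at B3LYP-D3(BJ)/def2-SVP; 10.5 kcal/mol at B3LYP-D3(BJ)/def2-TZVP; the move, +3.4 kcal/mol. The 453 steps of its class computed alike show +3.0 kcal/mol in the median for that change, eight of ten between +2.2 kcal/mol and +4.1 kcal/mol: this step lies inside that span. A next step of this class computed alike: its barrier at B3LYP-D3(BJ)/def2-SVP plus the class's median, give or take 1.1 kcal/mol, is what to expect at B3LYP-D3(BJ)/def2-TZVP: it held in eight of ten or more of these steps. This step's own sum, 10.1 kcal/mol, misses its barrier at B3LYP-D3(BJ)/def2-TZVP by 0.4 kcal/mol: within the allowance.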